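Two bonds have to be made in `CC[N+:6](=[CH2:3])[O-:2].C[C:7]#[C:4]C1CCC1>>CC[N:6]1[CH2:3][C:7](C)=[C:4](C2CCC2)[O:2]1`: C3-C7 and O2-C4. C3-N6 drops to a single bond, and C7-C4 drops to a double bond. As drawn, from left to right, this step is a 1,3-dipolar cycloaddition of a nitrone to an alkyne. The nitrone `CC[N+:6](=[CH2:3])[O-:2]` has a formal positive charge on N6 and a formal negative charge on O2. Besides O2 and C3, N6 bears an ethyl group, and C3 is a methylene carbon with two hydrogens as its only other substituents. The alkyne `C[C:7]#[C:4]C1CCC1` is internal: C7 bears a methyl group, and C4 bears a cyclobutyl group, a four-membered carbon ring joined through one of its ring carbons. The product `CC[N:6]1[CH2:3][C:7](C)=[C:4](C2CCC2)[O:2]1` is a five-membered ring whose atoms run O2, N6, C3, C7, C4 and back to O2. It has a neutral N6 that carries the ethyl group, and a ring methylene at C3 between N6 and C7. The zero of every barrier is the separated molecules; every structure stays as optimised in the gas phase; a solvent model changes the energy alone; one level serves throughout, B3LYP-D3(BJ)/def2-SVP, and the energies are electronic. This step's barrier is 8.9 kcal/mol in the gas phase and 12.4 kcal/mol in a conductor-like polarizable continuum model of acetonitrile, and the shift is +3.5 kcal/mol. In the class as counted, 473 steps, the median shift of the barrier is +3.8 kcal/mol; eight of ten lie between +2.3 kcal/mol and +5.1 kcal/mol; this step is one of the counted; it lies within that span. Turning to a further step of this class, the barrier in the gas phase plus 3.8 kcal/mol serves as the estimate of the one in the conductor-like model of acetonitrile, in most cases within 1.5 kcal/mol (so far does the span reach from its median); the margin is on the shift alone, not on how true the continuum model is. Carried out on this step, the rule gives 8.9 kcal/mol plus 3.8 kcal/mol, that is 12.7 kcal/mol, and the calculation in the conductor-like model of acetonitrile has 12.4 kcal/mol, and that leaves 0.3 kcal/mol, inside the margin; with nothing added the gap would be 3.5 kcal/mol.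

How often such an estimate holds was counted on some computed cases of the class; for further cases it may hold less often.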